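The ring in which the bonds change can be read from the reaction as drawn, `[CH2:2]=[N+:7]=[N-:3].CCOC(=O)[C:1]1=[CH:5]CCCC1>>CCOC(=O)[C@@:1]12CCCC[C@@H:5]1[N:3]=[N:7][CH2:2]2`, and at the transition state it holds five atoms: C2, N7 and N3 from one partner, C1 and C5 from the other. As drawn, from left to right, this step is a 1,3-dipolar cycloaddition of a diazo compound to an alkene.

In `[CH2:2]=[N+:7]=[N-:3]` the chain runs from the methylene carbon C2 through N7, which bears the formal positive charge, to the terminal N3, which bears the formal negative charge. In `CCOC(=O)[C:1]1=[CH:5]CCCC1` the double bond C1-C5 lies in a six-membered ring; C1 carries the ester group and C5 carries one hydrogen. The product `CCOC(=O)[C@@:1]12CCCC[C@@H:5]1[N:3]=[N:7][CH2:2]2` shows what has to happen to these atoms. C2-C1 forms, N3-C5 forms, and a new ring closes through N7 and N3. C2-N7 drops to a single bond, and C1-C5 drops to a single bond. The six-membered ring stays, fused to the new ring along C1-C5. Both nitrogens in the product are free of formal charge. The carbonyl group on C1 stands s-cis at the transition state, with its oxygen on the same side of its bond to C1 as the double bond C1-C5. The drawing gives no energies and no order of events.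

Throughout, energies are given in electronic energy at B3LYP-D3(BJ)/def2-SVP in the gas phase and a barrier is counted from the complex of the two partners, unless something else is named. Here by bond order is meant the Wiberg bond order in the IAO basis.

C2-C1 and N3-C5 are the two distances to follow from the reactant end. In the calculation, at 4% of the stretch of the path in which the bonds change, the electronic energy at B3LYP-D3(BJ)/def2-SVP in the gas phase is 10.3 kcal/mol above the complex of the two partners, with C2-C1 at 2.67 Å (bond order 0.05), N3-C5 at 2.52 Å (0.07).

Where does the transition state lie? The transition state comes at 43% of the stretch of the path in which the bonds change. The calculation assigns this saddle point a barrier that comes to 21.4 kcal/mol above the complex of the two partners, in electronic energy at B3LYP-D3(BJ)/def2-SVP in the gas phase. Beside it stands a barrier that comes to 22.3 kcal/mol above the complex of the two partners, in electronic energy at ωB97M-V/def2-TZVP//B3LYP-D3(BJ)/def2-SVP in the gas phase.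

Do C2-C1 and N3-C5 change together or one after the other? Along the path N3-C5 and C2-C1 change together. N3-C5 has made half of its change by 51% of the stretch of the path in which the bonds change, and C2-C1 has made half of its change by 53% of that stretch.

How far have the bond changes come at the transition state? Judged by how far the bond changes have come at the transition state, 37% on average (under 40% early, over 60% late), the transition state is early; the per cent of the stretch says where it lies on the way, which is another measure.

For the closing stretch, the atoms to read are again C1 and C2, C5 and N3. In the computed path, at 76% of the stretch of the path in which the bonds change, the electronic energy at B3LYP-D3(BJ)/def2-SVP in the gas phase is 5.0 kcal/mol above the complex of the two partners, with C2-C1 at 1.84 Å (bond order 0.78), N3-C5 at 1.83 Å (0.76).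

From the point at 76% of that stretch the energy has 25.2 kcal/mol yet to fall to the minimum at the product end of the path. The step has a -20.2 kcal/mol reaction energy between the minima at the two ends of the path, in electronic energy at B3LYP-D3(BJ)/def2-SVP in the gas phase. On the same geometries the more reliable ωB97M-V/def2-TZVP gives this step a reaction energy of -29.2 kcal/mol.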